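`O=C(C(F)(F)F)[C@:4]1(C(F)(F)F)[CH2:2][C:5](=O)[O:1]1>>O=[C:5]=[CH2:2].O=C(C(F)(F)F)[C:4](C(F)(F)F)=[O:1]`

`CC(C)C[C@:4]1(C(F)(F)F)[CH2:2][C:5](=O)[O:1]1>>CC(C)C[C:4](C(F)(F)F)=[O:1].O=[C:5]=[CH2:2]`

As drawn, from left to right, either reaction is a [2+2] cycloreversion of a beta-lactone to a ketene and a carbonyl compound.

The same core stands in both reactions: a four-membered ring of three carbon atoms and one oxygen atom, with a carbonyl group as part of the ring. By the labels of the drawing, the ring runs from O1 to C5, on to C2, on to C4 and back to O1. C5 carries the carbonyl oxygen and is bonded to the ring oxygen O1; C2 is a methylene carbon; C4 is a quaternary carbon, bonded to O1 and C2, and it bears a trifluoromethyl group in either reactant. C2-C4 breaks and O1-C5 breaks. No bond forms between atoms that are unbonded in the reactant; C2-C5 rises to a double bond and C4-O1 rises to a double bond. The one group that differs is the other substituent on C4, so it sits directly on a reacting atom, an end of the breaking C2-C4 bond. In the trifluoroacetyl member this substituent is a trifluoroacetyl group, attached through its carbonyl carbon; in the isobutyl member it is an isobutyl group, attached through its methylene carbon. Each reaction gives ketene, built from C2, C5 and the carbonyl oxygen on C5. The second product holds C4 and O1 as a carbonyl group. In the trifluoroacetyl member this product is a diketone, with two adjacent carbonyl groups that each bear a trifluoromethyl group; in the isobutyl member it is a ketone with a trifluoromethyl group on one side of the carbonyl and the isobutyl group on the other.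

Which barrier is the lower is said only for gaps over 1.0 kcal/mol; a barrier means, for both members, the height above the reactant at its lowest located minimum; the level and the medium stay the same throughout: B3LYP-D3(BJ)/def2-SVP, in the gas phase; one set of geometries, from B3LYP-D3(BJ)/def2-SVP, serves both kinds of energy, and the harmonic frequencies come from there too; 298.15 K and 1 atm, ideal gas, are the conditions of the free energies.

The trifluoroacetyl member's barrier stands at 52.6 kcal/mol and the isobutyl member's at 54.0 kcal/mol in electronic energy: the two lie 1.4 kcal/mol apart, and the trifluoroacetyl member has the lower barrier.

In free energy the barrier is 48.8 kcal/mol for the trifluoroacetyl member and 50.3 kcal/mol for the isobutyl member; the gap is 1.5 kcal/mol, and the lower barrier is the trifluoroacetyl member's.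

Going from electronic energy to free energy, the barrier of the trifluoroacetyl member moves by -3.8 kcal/mol, that of the isobutyl member by -3.7 kcal/mol; with its sign, as the isobutyl member's barrier less the trifluoroacetyl member's, the gap reads +1.4 kcal/mol and then +1.5 kcal/mol: a move of 0.1 kcal/mol.

Among 170 counted pairs that 138 reactions of the class form, a single barrier moves by a median of 3.4 kcal/mol, the gap of a pair by a median of 0.5 kcal/mol, signs left aside; eight of ten gaps stay within 0.8 kcal/mol; where the gap is called in electronic energy, in 129 pairs, the order holds in free energy in 115, turns in none and is too close to call in 14; this pair is among those counted.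

For a further pair of this class, the gap in free energy is estimated as the gap in electronic energy, plus or minus 0.8 kcal/mol in eight cases of ten; the barriers themselves move at least twice as far: 3.4 kcal/mol in the median against 0.5 kcal/mol; the 0.8 kcal/mol comes from the spread of the gaps' moves and says nothing of the error of the harmonic treatment.

The gap of this pair moves by 0.1 kcal/mol, which lies within the 0.8 kcal/mol that covers eight cases of ten; the trifluoroacetyl member has the lower barrier in electronic energy and in free energy alike: the order holds.

How often such an estimate holds was counted on some computed cases of the class; for further cases it may hold less often.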